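As drawn in `N[c:6]1[nH][c:1](O)[cH:9][cH:4]1>>N[C@:6]12N[C@@:1]1(O)[CH:9]=[CH:4]2`, an amino group sits on C6, a hydroxyl group sits on C1, and a ring nitrogen bearing one hydrogen lies between these two carbons. A carbon-carbon bond forms, an aromatic carbon-carbon bond becomes a double bond, two aromatic carbon-carbon bonds become single bonds and two aromatic carbon-nitrogen bonds become single bonds: this step and the other members of its class, steps that start from one molecule, taken from two public data sets and computed anew, share this pattern of bonds. In the steps of one class the same bonds change and the same ones share an atom; the members have at most 9 non-hydrogen atoms. The reactant `N[c:6]1[cH:4][cH:9][c:1](O)[nH]1` is a pyrrole with five ring atoms: C6, the nitrogen, C1, C9 and C4. C9 and C4 each carry one hydrogen, C9 is joined to C1, and C4 is joined to C6. The two substituted carbons flank the nitrogen, and they are the pair that becomes bonded. C6-C1 forms across the ring. C6-C4 drops to a single bond, C9-C1 drops to a single bond, and C4-C9 rises to a double bond. The product `N[C@@:6]12[CH:4]=[CH:9][C@:1]1(O)N2` is a bicyclic molecule in which the new bond C6-C1 is shared by two rings: a three-membered ring of C6, C1 and the nitrogen, and a four-membered ring of C6, C1, C9 and C4 that holds the double bond. C6 now bears the amino group and C1 the hydroxyl group, each on a carbon with four bonds to non-hydrogen atoms and no hydrogen. Both barriers count from the minimum at the reactant end of the path, at B3LYP-D3(BJ)/def2-SVP in the gas phase, with geometries and harmonic frequencies of that level; in this class one molecule passes through the saddle point. To the electronic barrier is added the change in zero-point energy, the energy that a molecule's vibrations keep even at absolute zero. This step's barrier: 98.5 kcal/mol in electronic energy, 95.3 kcal/mol with zero-point energy; the correction is -3.2 kcal/mol. In the 58 steps counted for this class the median correction is -2.4 kcal/mol, four in five from -2.9 kcal/mol to -1.6 kcal/mol; this step's correction lies under that range. An estimate for a further step of the class: its electronic barrier with 2.4 kcal/mol taken off, give or take 0.8 kcal/mol; at least four counted steps in five bear that out. Tried on this step: 98.5 kcal/mol with 2.4 kcal/mol taken off comes to 96.1 kcal/mol; the calculation gives 95.3 kcal/mol: 0.8 kcal/mol off, inside the margin; the margin is the greater distance from the median to an end of the range, so a step past the end nearer the median may still fall inside it.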